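In the reaction `[H]/N=[CH:1]\C.N=[C:2]=[N:4]C=O>>[H]/N=[C:2]([NH:4]C=O)/[C:1](C)=N/[H]`, a methyl group and the hydrogen H1 sit on C1, and a formyl group sits on N4, the neighbour of C2. What changes in this step is this: a carbon-carbon bond forms, a hydrogen-nitrogen bond forms, a carbon-hydrogen bond breaks and a carbon-nitrogen double bond becomes a single bond; the class of this step holds steps that start from two molecules, taken from a public data set and computed anew, that share one pattern of such changes with it. In the steps of one class the same bonds change and the same ones share an atom; the members have at most 10 non-hydrogen atoms.

The imine `[H]/N=[CH:1]\C` has C1 doubly bonded to a nitrogen that bears one hydrogen. The carbodiimide `N=[C:2]=[N:4]C=O` has C2 as its central carbon, doubly bonded on one side to a nitrogen that bears one hydrogen and on the other to N4. H1 passes from carbon to nitrogen between the two molecules: C1-H1 breaks and N4-H1 forms. C2-C1 forms, joining the imine carbon to the central carbon of the carbodiimide, and N4-C2 drops to a single bond. At the saddle point the reacting atoms C1, C2, N4 and H1 form a ring of four atoms. In the product `[H]/N=[C:2]([NH:4]C=O)/[C:1](C)=N/[H]`, the new bond C2-C1 links the two former molecules. C1 now bears the methyl group, its doubly bonded nitrogen and C2; C2 bears C1, N4 and its doubly bonded nitrogen; N4 bears C2, the former H1 and the formyl group.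

Both barriers are electronic energies in the gas phase, counted from the separated molecules, on geometries from B3LYP-D3(BJ)/def2-SVP. From B3LYP-D3(BJ)/def2-SVP to ωB97M-V/def2-TZVP this step's barrier goes from 62.3 kcal/mol to 66.0 kcal/mol: by +3.7 kcal/mol. Among the 76 steps of its class computed alike the median move is +3.7 kcal/mol; between +1.5 kcal/mol and +6.8 kcal/mol lie eight of ten: this step lies inside that span. To estimate the barrier at ωB97M-V/def2-TZVP of a next step computed alike, take its barrier at B3LYP-D3(BJ)/def2-SVP, add the median of the class and keep 3.1 kcal/mol as allowance; eight of ten or more of the counted steps lay inside. On this step itself the barrier at B3LYP-D3(BJ)/def2-SVP lies 3.7 kcal/mol from the one at ωB97M-V/def2-TZVP; the median added brings it to 66.0 kcal/mol, 0.0 kcal/mol away: within the allowance. This step is itself among the 76 steps counted.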